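What bonds have to be made and broken in this step, `CCOC(=O)[C:2]1=[C:1](c2ccccc2)[O:4][C:6](=[O:7])[C:10]1=[O:8]>>CCOC(=O)[C:2]([C:1](c1ccccc1)=[O:4])=[C:10]=[O:8].[C-:6]#[O+:7]`?

The two bonds to break are O4-C6 and C6-C10; every other change is a change of bond order between atoms already joined. The step drawn here, read from left to right, is a loss of carbon monoxide from a furan-2,3-dione to an alpha-oxoketene.

Let us take the left side atom by atom. The reactant is a five-membered ring of four carbons and one oxygen, closed through C2, C1, O4, C6 and C10. C1 and C2 share the ring's carbon-carbon double bond. C1 carries a phenyl group and is joined to the ring oxygen O4. C2 carries an ethyl ester group and is joined to C10. C6 and C10 stand side by side as two carbonyl carbons, with O7 on C6 and O8 on C10, and C6 is the carbon bonded to O4.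

Now the right side. With O4-C6 and C6-C10 broken, C6 leaves the ring along with O7. That pair is the carbon monoxide, drawn with a triple bond between C6 and O7, a formal negative charge on C6 and a formal positive charge on O7. The other atoms make up an open chain. O4-C1 rises to a double bond, and C1 is now a ketone carbon bearing the phenyl group. C2-C1 drops to a single bond. C10-C2 rises to a double bond, and C10 now stands between two double bonds, one to C2 and one to O8, as the ketene unit. C2, the carbon with the ester group, is bonded to three carbons: C1, C10 and the ester carbon.

A reaction energy is the difference between the separate, relaxed molecules of the two sides; the comparison is of electronic energies in the gas phase; both levels are run on one set of geometries, from B3LYP-D3(BJ)/def2-SVP. This step's reaction energy reads 22.0 kcal/mol at B3LYP-D3(BJ)/def2-SVP and 14.5 kcal/mol at B3LYP-D3(BJ)/def2-TZVP; that is a shift of -7.5 kcal/mol. Among the 350 steps counted for this class, the same change of level shifts the reaction energy by -6.6 kcal/mol in the median, by -7.7 kcal/mol to -6.1 kcal/mol in eight of ten; among those counted, this step lies inside that span. As to a further step of the class, the estimate of the reaction energy at B3LYP-D3(BJ)/def2-TZVP is the value at B3LYP-D3(BJ)/def2-SVP less 6.6 kcal/mol, usually to within 1.1 kcal/mol (how far that span reaches from its median); such a margin covers the move from one level to the other and says nothing of the error left at the second. Worked on this step, 22.0 kcal/mol less 6.6 kcal/mol makes 15.4 kcal/mol; the calculation at B3LYP-D3(BJ)/def2-TZVP has 14.5 kcal/mol, a gap of 0.9 kcal/mol, inside the margin.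

How often such an estimate holds was counted on some computed cases of the class; for further cases it may hold less often.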